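Start with what sits on the reacting atoms in `[CH:1]#[N+:3][O-:7].CC[CH:6]=[S:4]>>CC[C@@H:6]1[O:7][N:3]=[CH:1][S:4]1`. In the first molecule, C1 carries one hydrogen and is tied to N3, which bears the positive charge, and N3 is tied to O7, which bears the negative charge. In the second molecule, C6 carries one hydrogen and an ethyl group, and S4 is double-bonded to it. Two new bonds must appear, C1-S4 and O7-C6, while C1-N3 drops from a triple to a double bond and S4-C6 drops to a single bond. The product holds a ring of five atoms: C1, N3, O7, C6 and S4. The step drawn here, read from left to right, is a 1,3-dipolar cycloaddition of a nitrile oxide to a thiocarbonyl group.

Someone planning this reaction wants one number for the barrier. How high is it? Which kind of energy does that number belong to, and from which starting point is it counted?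

What follows is electronic energy at ωB97M-V/def2-TZVP on geometries from B3LYP-D3(BJ)/def2-SVP in the gas phase wherever nothing else is named, with each barrier counted from the separated molecules. On that basis, the calculation gives the step a 4.9 kcal/mol barrier in electronic energy above the separated molecules at ωB97M-V/def2-TZVP//B3LYP-D3(BJ)/def2-SVP in the gas phase. With zero-point energy included, the saddle point stands at a 6.1 kcal/mol barrier in electronic energy with zero-point energy above the separated molecules at ωB97M-V/def2-TZVP//B3LYP-D3(BJ)/def2-SVP in the gas phase. Enthalpy comes next, with a 5.2 kcal/mol barrier in enthalpy above the separated molecules at ωB97M-V/def2-TZVP//B3LYP-D3(BJ)/def2-SVP in the gas phase.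

What about the number that bears on the rate? The barrier that enters the rate constant of a step is the reversible work of carrying the molecules from the starting point up to the saddle point at fixed temperature and pressure. Here the step faces a 16.8 kcal/mol barrier in free energy (harmonic, 1 atm) above the separated molecules at ωB97M-V/def2-TZVP//B3LYP-D3(BJ)/def2-SVP in the gas phase. Treating the low modes after Grimme gives a 17.0 kcal/mol barrier in free energy (low modes after Grimme, 1 atm) above the separated molecules at ωB97M-V/def2-TZVP//B3LYP-D3(BJ)/def2-SVP in the gas phase. A change of standard state gives a 14.9 kcal/mol barrier in free energy (harmonic, 1 M) above the separated molecules at ωB97M-V/def2-TZVP//B3LYP-D3(BJ)/def2-SVP in the gas phase, and the same change with the Grimme treatment gives a 15.2 kcal/mol barrier in free energy (low modes after Grimme, 1 M) above the separated molecules at ωB97M-V/def2-TZVP//B3LYP-D3(BJ)/def2-SVP in the gas phase.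

Every barrier so far counts from the separated molecules. The two partners can also sit together at the reactant end of the path, and a barrier can be counted from that minimum. Taken from there, the calculation gives an 8.7 kcal/mol barrier in electronic energy above the complex of the two partners at ωB97M-V/def2-TZVP//B3LYP-D3(BJ)/def2-SVP in the gas phase. The free energy from the same starting point comes out as an 11.9 kcal/mol barrier in free energy (harmonic, 1 atm) above the complex of the two partners at ωB97M-V/def2-TZVP//B3LYP-D3(BJ)/def2-SVP in the gas phase. Counted from the complex of the two partners the barrier in electronic energy at B3LYP-D3(BJ)/def2-SVP in the gas phase is 5.5 kcal/mol higher than counted from the separated molecules. Keep basis-set superposition in mind: with a double-zeta basis, partners that sit close use each other's basis functions, so the complex and the saddle point both come out a few kcal/mol too low relative to the separated molecules.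

Where does the step lead once the ring has closed? The step ends with a reaction energy of -45.5 kcal/mol in electronic energy between the minima at the two ends of the path at ωB97M-V/def2-TZVP//B3LYP-D3(BJ)/def2-SVP in the gas phase. The same path has a reaction energy of -37.2 kcal/mol in electronic energy between the minima at the two ends of the path at B3LYP-D3(BJ)/def2-SVP in the gas phase.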